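The question is this: for the step `C/[N+:2]([O-:8])=[CH:1]/C1CC1.N#C[C:4]#[C:3]C#N>>C[N:2]1[O:8][C:3](C#N)=[C:4](C#N)[C@H:1]1C1CC1`, which bonds change, how high is the barrier in two kinds of calculation, where does the step stand in its class, and what is to be allowed for on a next step of the class? As drawn, from left to right, this step is a 1,3-dipolar cycloaddition of a nitrone to an alkyne.

C1-C4 and O8-C3 are the two bonds to be made, and no drawn bond is broken. The C1-N2 double bond of the nitrone drops to a single bond, and the C4-C3 triple bond of the alkyne drops to a double bond.

In the nitrone, the reacting atoms lie in the row C1, N2, O8. N2 carries a formal positive charge and a methyl group. O8 is bonded to N2 alone and carries a formal negative charge. C1 bears one hydrogen and a cyclopropyl group, a ring of three carbons that stays intact as drawn. The methyl group and the cyclopropyl group are drawn on opposite sides of the C1-N2 double bond.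

The alkyne is a chain of four carbons capped by two nitrogens. C3 and C4 are the triple-bonded pair, and each bears one cyano group. The labels tell these two ends apart: C3 is the end that meets O8, and C4 the end that meets C1.

At the saddle point the reacting atoms form a ring of five atoms.

The product holds a new five-membered ring in the order N2, O8, C3, C4, C1, and the formal charges on N2 and O8 are gone. C3 now bears O8 and its cyano group, and C4 bears C1 and its cyano group. C1 is a stereocentre, drawn in one configuration, with its hydrogen, its cyclopropyl group, N2 and C4.

Barriers from the complex of the two partners, in electronic energy, in the gas phase, on geometries optimised at B3LYP-D3(BJ)/def2-SVP. From the separated molecules this step's barrier at B3LYP-D3(BJ)/def2-SVP reads -0.6 kcal/mol: the minus sign means that the saddle point lies below them; they first bind to a complex 10.7 kcal/mol below them, and from that complex the barriers here are counted. The depth of the complex is no sharp number here: in a double-zeta basis close partners borrow each other's basis functions, and that lowers both the complex and the transition state by a few kcal/mol against the separated molecules. This step's barrier is 10.1 kcal/mol at B3LYP-D3(BJ)/def2-SVP and 11.8 kcal/mol at B3LYP-D3(BJ)/def2-TZVP: it moves by +1.7 kcal/mol. For that change the class's median is +2.1 kcal/mol over 230 steps computed alike; eight of ten lie between +1.3 kcal/mol and +2.6 kcal/mol; this step lies inside that span. In eight of ten or more of these steps the class's median, added to the barrier at B3LYP-D3(BJ)/def2-SVP, gave the barrier at B3LYP-D3(BJ)/def2-TZVP to within 0.8 kcal/mol: on a next step of the class computed alike allow for that much. For this step the sum is 12.2 kcal/mol and the barrier at B3LYP-D3(BJ)/def2-TZVP 11.8 kcal/mol: 0.4 kcal/mol apart, within the allowance; without the median added the miss is 1.7 kcal/mol; this step is one of the 230 steps counted.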